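Start with what is on the page. The ketene `O=[C:6]=[CH:7]Br` carries a bromine on its end carbon C7, and C7 is double-bonded to the central carbon C6, which holds the ketene oxygen. The aldehyde `[O:2]=[CH:1]CC1CCCC1` has its reacting pair in C1 and O2, and C1 has a hydrogen and a methylene that leads to a cyclopentane ring. C7 must bond to C1 and C6 to O2, so C7-C6 drops to a single bond and C1-O2 drops to a single bond. The product `O=C1O[C@H](CC2CCCC2)[C@H]1Br` has a four-membered ring with one oxygen in it, and the bromine and the cyclopentylmethyl chain stand on neighbouring ring carbons.

From the structures one would expect O2 to attack C6 first, with C7-C1 closing late. The bromine on C7 should ease that attack by stabilising the negative charge building there. The forecaster expected no help from the plain aliphatic aldehyde, which would offer neither conjugation nor strong activation. The forecaster judged ketene and aldehyde to be sluggish partners without a Lewis acid. On the energy of the whole step, the forecaster reasoned that two pi bonds would be traded for two new single bonds. The forecaster thought the ketene high in energy to begin with, which should add to the driving force. The four-membered ring should take back part of that gain.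

Barriers are counted from the complex of the two partners; unless something else is named they are given in electronic energy, in the gas phase, at ωB97M-V/def2-TZVP//B3LYP-D3(BJ)/def2-SVP. For the saddle point of this ring closure, the calculation gives a barrier of 22.6 kcal/mol in electronic energy above the complex of the two partners at ωB97M-V/def2-TZVP//B3LYP-D3(BJ)/def2-SVP in the gas phase. The blind forecast of 26.0 kcal/mol for the barrier in electronic energy above the complex of the two partners at ωB97M-V/def2-TZVP//B3LYP-D3(BJ)/def2-SVP in the gas phase was 3.4 kcal/mol too high.

Put in the zero-point energy and the step shows a barrier of 23.3 kcal/mol in electronic energy with zero-point energy above the complex of the two partners at ωB97M-V/def2-TZVP//B3LYP-D3(BJ)/def2-SVP in the gas phase. Enthalpy is the next kind of energy, and here the step has a barrier of 22.0 kcal/mol in enthalpy above the complex of the two partners at ωB97M-V/def2-TZVP//B3LYP-D3(BJ)/def2-SVP in the gas phase. Free energy is the figure a synthetic chemist reaches for, and it comes out as a barrier of 25.7 kcal/mol in free energy (harmonic, 1 atm) above the complex of the two partners at ωB97M-V/def2-TZVP//B3LYP-D3(BJ)/def2-SVP in the gas phase. Put as a shift, going from electronic energy to free energy (harmonic, 1 atm) at B3LYP-D3(BJ)/def2-SVP in the gas phase raises the barrier, counted from the complex of the two partners, by 3.1 kcal/mol.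

Treating low modes after Grimme means giving each vibration an entropy between that of a harmonic oscillator and that of a free rotor, closer to the rotor the softer the vibration, while zero-point energy and enthalpy stay harmonic. With that treatment the step has a barrier of 24.9 kcal/mol in free energy (low modes after Grimme, 1 atm) above the complex of the two partners at ωB97M-V/def2-TZVP//B3LYP-D3(BJ)/def2-SVP in the gas phase. Changing the standard state gives a barrier of 25.7 kcal/mol in free energy (harmonic, 1 M) above the complex of the two partners at ωB97M-V/def2-TZVP//B3LYP-D3(BJ)/def2-SVP in the gas phase, and for the Grimme treatment a barrier of 24.9 kcal/mol in free energy (low modes after Grimme, 1 M) above the complex of the two partners at ωB97M-V/def2-TZVP//B3LYP-D3(BJ)/def2-SVP in the gas phase.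

That leaves the far end of the path, the finished ring, where the calculation finds a -31.2 kcal/mol reaction energy in electronic energy between the minima at the two ends of the path at ωB97M-V/def2-TZVP//B3LYP-D3(BJ)/def2-SVP in the gas phase. The blind forecast of -20.0 kcal/mol for the reaction energy in electronic energy between the minima at the two ends of the path at ωB97M-V/def2-TZVP//B3LYP-D3(BJ)/def2-SVP in the gas phase was 11.2 kcal/mol too high.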